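The forecaster could see the drawn structures, the bonds that change, the level and the medium; it could not see a single number of the calculation. The reaction as drawn is `[BH3-:1][NH3+:6].COC(C)(C)[CH:7]=[O:2]>>[BH2:1][NH2:6].COC(C)(C)[CH2:7][OH:2]`. As drawn, from left to right, this step is a transfer of two hydrogens from an amine borane to a carbonyl group. Partner A is `[BH3-:1][NH3+:6]`, which bears B1, H6, H1 and N6, and partner B is `COC(C)(C)[CH:7]=[O:2]`, which bears O2 and C7. In partner A, H1 is bonded to B1 and H6 is bonded to N6. In partner B, C7 carries O2 by a double bond and is joined to a carbon that bears a methoxy group and two methyl groups. Two bonds form, H6-O2 and H1-C7, and two break, H6-N6 and B1-H1. C7-O2 drops to a single bond.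

From these structures the forecaster reasoned that the hydrogen on boron should leave as a hydride and the hydrogen on nitrogen as a proton. It reasoned that the polarity of the carbonyl group would suit both transfers. The forecaster judged that the two methyl groups and the methoxy group beside C7 would raise the barrier somewhat. It argued that drawing two molecules into one tight arrangement would cost entropy and add to the free energy barrier. These costs were expected to set the figure for the barrier. The forecaster expected B1-H1 to be stretched past its normal length at the transition state. It expected H1-C7 to remain well beyond a normal carbon-hydrogen bond. The forecaster concluded that the transition state would be central, with the proton transfer lagging the hydride transfer.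

The calculation allows these points to be taken one at a time. The path runs in one stage, and its saddle point has a single imaginary frequency of 654i cm-1. At boron, H1 sets out from a B1-H1 distance of 1.23 Å at the reactant end of the path, and the saddle point has a B1-H1 distance of 1.35 Å at the transition state. The forecast of 1.38 Å for B1-H1 is 0.03 Å longer than the calculated value and counts as a hit. H1 ends up on C7 with an H1-C7 distance of 1.11 Å at the product end of the path, and the saddle point has an H1-C7 distance of 1.42 Å at the transition state. The forecast of 1.50 Å for H1-C7 is 0.08 Å longer than the calculated value and counts as a hit. H6 stands between N6 and O2, with an H6-N6 distance of 1.13 Å and an H6-O2 distance of 1.40 Å.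

How far each bond has come is a separate question from its length. The bond orders are of Wiberg's kind, in the IAO basis and the charges are IAO charges, at B3LYP-D3(BJ)/def2-SVP. B1-H1 has made 43% of its change in bond order at the transition state, and H1-C7 has made 41% of its change in bond order. For the bonds to H6, H6-N6 has made 25% of its change in bond order, and H6-O2 has made 25% of its change in bond order. On average the four forming and breaking bonds stand at 34% of their change in bond order, with a synchronicity of 0.83 at the transition state. The blind forecast that the transition state would be central does not hold: the saddle point is early.

The energies remain. Barriers are counted from the separated molecules; unless something else is named they are given in free energy (harmonic, 1 atm), in the gas phase, at ωB97M-V/def2-TZVP//B3LYP-D3(BJ)/def2-SVP. Reaching the saddle point, partner A takes on an electronic distortion energy of partner A of 15.8 kcal/mol at B3LYP-D3(BJ)/def2-SVP in the gas phase. Partner B takes on an electronic distortion energy of partner B of 12.9 kcal/mol at B3LYP-D3(BJ)/def2-SVP in the gas phase. Against these stands an electronic interaction energy of -31.5 kcal/mol between the two distorted partners at the transition state at B3LYP-D3(BJ)/def2-SVP in the gas phase. Across the whole step the calculation has a reaction energy in free energy (harmonic, 1 atm) between the separate, relaxed molecules of the two sides at ωB97M-V/def2-TZVP//B3LYP-D3(BJ)/def2-SVP in the gas phase that comes to -23.9 kcal/mol. For the climb itself it arrives at a barrier of 14.4 kcal/mol in free energy (harmonic, 1 atm) above the separated molecules at ωB97M-V/def2-TZVP//B3LYP-D3(BJ)/def2-SVP in the gas phase. The blind forecast of 25.0 kcal/mol for the barrier in free energy (harmonic, 1 atm) above the separated molecules at ωB97M-V/def2-TZVP//B3LYP-D3(BJ)/def2-SVP in the gas phase lies 10.6 kcal/mol over the calculated value.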